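Two reactions are drawn: the fluoro member, `C[C:3]1=[C:7](F)[CH2:8][N:4]=[N:6][CH2:1]1>>C[C:3]([C:7](F)=[CH2:8])=[CH2:1].[N:4]#[N:6]`, and the chloro member, `C[C:3]1=[C:7](Cl)[CH2:8][N:4]=[N:6][CH2:1]1>>C[C:3]([C:7](Cl)=[CH2:8])=[CH2:1].[N:4]#[N:6]`. One class holds both reactions shown: taken from left to right as drawn, either one is a retro-Diels-Alder loss of dinitrogen from a 3,6-dihydropyridazine to a diene.

The single change between the two structures is the halogen on C7: fluorine in the fluoro member, chlorine in the chloro member. On the left-hand side of each reaction stands one molecule, a six-membered ring of C1, C3, C7, C8, N4 and N6 with double bonds C7-C3 and N6-N4. On the right-hand side stand two molecules: an open-chain diene and dinitrogen. In both reactions C8-N4 and C1-N6 break, so the ring is gone. The right-hand side has new double bonds C8-C7 and C3-C1, C7-C3 drops to a single bond, and N6-N4 is the triple bond of dinitrogen. The halogen sits on C7 on both sides. C7 is itself an atom whose bonds change, and it stands next to C8, an end of the broken bond C8-N4. On the right-hand side C7 is an inner carbon of the diene.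

Either member's reaction energy is a difference between the separate, relaxed molecules of the two sides: right-hand side less left-hand side; a difference of 1.0 kcal/mol or less is too close to call; above that, the lower reaction energy is the more negative or less positive one; the four numbers rest on the structures optimised in the gas phase; neither the kind of energy nor the level changes: each number is an electronic reaction energy at B3LYP-D3(BJ)/def2-SVP. In the gas phase the fluoro member shows a reaction energy of -33.4 kcal/mol, the chloro member one of -30.0 kcal/mol, so that the fluoro member lies 3.4 kcal/mol lower. In a conductor-like polarizable continuum model of acetonitrile the reaction energy of the fluoro member is -30.0 kcal/mol and that of the chloro member -26.6 kcal/mol: the fluoro member is lower in reaction energy by 3.4 kcal/mol. The difference, the chloro member's reaction energy less the fluoro member's, is what a formal exchange would cost or give: the chloro member's reaction forwards together with the fluoro member's backwards. On going from the gas phase to the conductor-like model of acetonitrile the reaction energy of the fluoro member shifts by +3.4 kcal/mol, the one of the chloro member by +3.4 kcal/mol; the difference is +3.4 kcal/mol both times: unchanged to the tenth. Within the class (315 counted pairs from 253 reactions), the median sizes are 3.2 kcal/mol for the shift of a reaction energy and 0.4 kcal/mol for the change of a difference; in eight pairs out of ten the change stays at 0.8 kcal/mol or less; 240 pairs can be ranked in the gas phase, and in the conductor-like model of acetonitrile the ranking is unchanged in 221, reversed in 1 and lost, as too close, in 18; this pair was itself counted. For one more pair from the class, the difference in the gas phase is kept as the estimate in the conductor-like model of acetonitrile, with 0.8 kcal/mol either way covering eight cases out of ten; in 221 of the 240 ranked pairs the lower member stays the same; the 0.4 kcal/mol of a difference compares with 3.2 kcal/mol for a reaction energy on its own: at least double; the counts compare one setting with the other and give no verdict on the continuum model. In this pair the difference is the same to the tenth at both settings, within the rule's 0.8 kcal/mol; in the gas phase as in the conductor-like model of acetonitrile, the lower reaction energy belongs to the fluoro member.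

How often such an estimate holds was counted on some computed cases of the class; for further cases it may hold less often.

On the same geometries the more reliable ωB97M-V/def2-TZVP gives gas-phase reaction energies of -38.9 kcal/mol for the fluoro member and -35.7 kcal/mol for the chloro member.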